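The bonds to be made and broken are read from the labels of the reaction `N#C[C@@H:3]([OH:2])[CH:7]=[O:9]>>N#C[C:3](=[O:2])[CH2:7][OH:9]`. The steps of one class all share one pattern of changing bonds between the same elements; in this step a carbon-hydrogen bond forms, a hydrogen-oxygen bond forms, a carbon-hydrogen bond breaks, a hydrogen-oxygen bond breaks, a carbon-oxygen single bond becomes a double bond and a carbon-oxygen double bond becomes a single bond; the members are steps that start from one molecule, taken from two public data sets and computed anew. In the steps of one class the same bonds change and the same ones share an atom; the members have at most 10 non-hydrogen atoms. C7-H3 and O9-H2 are the bonds to be made; C3-H3 and O2-H2 are the bonds to be broken. The reactant `N#C[C@@H:3]([OH:2])[CH:7]=[O:9]` is an aldehyde whose carbonyl carbon C7 is bonded to C3. As drawn, C3 is a stereocentre: it carries the cyano group, the hydrogen H3, the hydroxyl group with O2 and H2, and C7. Besides C3, the aldehyde carbon C7 carries a hydrogen of its own and the doubly bonded oxygen O9. H3 passes from C3 to C7, and H2 passes from O2 to O9. O2-C3 rises to a double bond and C7-O9 drops to a single bond. The atoms that give up hydrogen, C3 and O2, are bonded to each other, as are the atoms that take it up, C7 and O9, and a carbon-carbon bond joins the two pairs. At the saddle point the reacting atoms form a ring of six atoms. The product `N#C[C:3](=[O:2])[CH2:7][OH:9]` is a ketone: C3, no longer a stereocentre, bears the new carbonyl oxygen O2 and the cyano group, and C7 bears two hydrogens and the new hydroxyl group. Barriers from the minimum at the reactant end of the path, in electronic energy, in the gas phase, on geometries optimised at B3LYP-D3(BJ)/def2-SVP. At B3LYP-D3(BJ)/def2-SVP this step's barrier is 42.8 kcal/mol, at ωB97M-V/def2-TZVP 47.4 kcal/mol: a move by +4.6 kcal/mol. For that change the class's median is +3.2 kcal/mol over 80 steps computed alike; eight of ten lie between +1.9 kcal/mol and +5.4 kcal/mol; this step lies inside that span. The rule to carry over to a next step of this class computed alike: barrier at B3LYP-D3(BJ)/def2-SVP plus the class's median gives the barrier at ωB97M-V/def2-TZVP, within 2.2 kcal/mol for eight of ten or more of the steps counted. Left as it stands, this step's 42.8 kcal/mol at B3LYP-D3(BJ)/def2-SVP lies 4.6 kcal/mol from its barrier at ωB97M-V/def2-TZVP; adding the median gives 46.0 kcal/mol and leaves 1.4 kcal/mol: within the allowance. This step is itself among the 80 steps counted.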